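`FC(F)(F)[C:9]#[N+:8][N-:2]c1ccccc1.c1coc([C:3]#[N:1])n1`

Two bonds have to be made, C9-N1 and N2-C3, in `FC(F)(F)[C:9]#[N+:8][N-:2]c1ccccc1.c1coc([C:3]#[N:1])n1>>FC(F)(F)[c:9]1[n:8][n:2](-c2ccccc2)[c:3](-c2ncco2)[n:1]1`. No bond is drawn as broken. C9 carries the trifluoromethyl group, N2 the phenyl ring and C3 the oxazole ring. C9-N8 and N1-C3 are drawn as triple bonds in the reactants, and in the product C9, N8, N2, C3 and N1 make up a five-membered ring.

The step drawn here, read from left to right, is a 1,3-dipolar cycloaddition of a nitrile imine to a cyano group.

What has to be known about this step? How high does its saddle point stand, and does one figure alone deserve the name barrier? Each kind of energy has to be asked in turn, and each answer has to carry its terms. The terms of the starting figure come here: unless something else is named, an energy here is an electronic energy at ωB97M-V/def2-TZVP on geometries from B3LYP-D3(BJ)/def2-SVP in the gas phase and a barrier is counted from the separated molecules.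

How high, then, is the saddle point on those terms? The step has a 7.6 kcal/mol barrier above the separated molecules, in electronic energy at ωB97M-V/def2-TZVP//B3LYP-D3(BJ)/def2-SVP in the gas phase.

Does that figure survive the zero-point energy? With that term included, the step has a 7.8 kcal/mol barrier above the separated molecules, in electronic energy with zero-point energy at ωB97M-V/def2-TZVP//B3LYP-D3(BJ)/def2-SVP in the gas phase. A sceptic also wants the same comparison on the level of the geometries: at B3LYP-D3(BJ)/def2-SVP in the gas phase, electronic energy with zero-point energy in place of electronic energy moves the barrier, counted from the separated molecules, by 0.2 kcal/mol: the two values count as about the same.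

And what of enthalpy? The calculation assigns a 7.8 kcal/mol barrier above the separated molecules, in enthalpy at ωB97M-V/def2-TZVP//B3LYP-D3(BJ)/def2-SVP in the gas phase. The matching comparison runs like this: at B3LYP-D3(BJ)/def2-SVP in the gas phase, enthalpy in place of electronic energy moves the barrier, counted from the separated molecules, by 0.2 kcal/mol: the two values count as about the same.

What does free energy make of the same saddle point? In its harmonic form, the step shows a 20.0 kcal/mol barrier above the separated molecules, in free energy (harmonic, 1 atm) at ωB97M-V/def2-TZVP//B3LYP-D3(BJ)/def2-SVP in the gas phase. The comparison on the level of the geometries is also needed: at B3LYP-D3(BJ)/def2-SVP in the gas phase, free energy (harmonic, 1 atm) in place of electronic energy raises the barrier, counted from the separated molecules, by 12.4 kcal/mol.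

How should the soft vibrations be counted? The treatment of low modes after Grimme gives each vibration an entropy between that of a harmonic oscillator and that of a free rotor, closer to the rotor the softer the vibration, while zero-point energy and enthalpy stay harmonic. With that treatment, the saddle point stands at a 21.5 kcal/mol barrier above the separated molecules, in free energy (low modes after Grimme, 1 atm) at ωB97M-V/def2-TZVP//B3LYP-D3(BJ)/def2-SVP in the gas phase. Its comparison reads across as well: at B3LYP-D3(BJ)/def2-SVP in the gas phase, free energy (low modes after Grimme, 1 atm) in place of electronic energy raises the barrier, counted from the separated molecules, by 13.9 kcal/mol.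

One choice is still open, the standard state. Which figure belongs to each treatment once that state is changed? The harmonic treatment now gives an 18.1 kcal/mol barrier above the separated molecules, in free energy (harmonic, 1 M) at ωB97M-V/def2-TZVP//B3LYP-D3(BJ)/def2-SVP in the gas phase. Its companion comparison completes the harmonic case: at B3LYP-D3(BJ)/def2-SVP in the gas phase, free energy (harmonic, 1 M) in place of electronic energy raises the barrier, counted from the separated molecules, by 10.5 kcal/mol. The treatment after Grimme gives a 19.6 kcal/mol barrier above the separated molecules, in free energy (low modes after Grimme, 1 M) at ωB97M-V/def2-TZVP//B3LYP-D3(BJ)/def2-SVP in the gas phase. For that treatment, too, the comparison remains to be stated: at B3LYP-D3(BJ)/def2-SVP in the gas phase, free energy (low modes after Grimme, 1 M) in place of electronic energy raises the barrier, counted from the separated molecules, by 12.0 kcal/mol.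

Where does the step lead once the ring is closed?

The step has a reaction energy of -82.4 kcal/mol between the minima at the two ends of the path, in electronic energy at ωB97M-V/def2-TZVP//B3LYP-D3(BJ)/def2-SVP in the gas phase.

It also has a reaction energy of -76.1 kcal/mol between the minima at the two ends of the path, in electronic energy at B3LYP-D3(BJ)/def2-SVP in the gas phase.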